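Look at what sits on the reacting atoms in `FC(F)(F)c1cccc(/[CH:4]=[CH:1]/[CH2:8][S:3][C:7]#[N:2])c1>>FC(F)(F)c1cccc([C@@H:4]([N:2]=[C:7]=[S:3])[CH:1]=[CH2:8])c1`. C8 is a methylene carbon that carries S3, and S3 carries C7, the carbon of the cyano group, with N2 at its far end. C8 is also joined to C1, and C1 is double-bonded to C4, which bears the aryl ring with its trifluoromethyl group. On the right side, N2 sits on C4, C7 links N2 and S3 by two double bonds (N2-C7 was triple and S3-C7 single), and C1 is single-bonded to C4 and double-bonded to C8. The new bond is N2-C4 and the bond that breaks is S3-C8. The atoms S3, C7, N2, C4, C1 and C8 make up a ring of six atoms at the transition state.

As drawn, from left to right, this step is a [3,3]-sigmatropic rearrangement of an allylic cyanate or thiocyanate to an isocyanate or isothiocyanate.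

The forecaster expected one transition state and no intermediate on the way. The forecaster reasoned that sulfur would leave the allylic carbon C8 easily and that S3-C8 would change first. The forecaster thought that the nitrogen end would be a modest nucleophile and that the trifluoromethyl group on the ring would hold back N2-C4. The forecaster judged that the drive of the step would be modest because the product would give up the conjugation of the alkene with the aryl ring. The forecaster concluded that the transition state would sit roughly midway along the path. The forecaster argued that a partly charge-separated transition state would cost more than a tight shift and that a weak sulfur-carbon bond would keep the cost moderate.

Now for the path itself. Unless something else is named, an energy here is an electronic energy at B3LYP-D3(BJ)/def2-SVP in the gas phase and a barrier is counted from the minimum at the reactant end of the path. By bond order is meant the Wiberg bond order in the IAO basis, by charge the IAO charge.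

Look at N2-C4 and S3-C8 on the climb: once 1% of the stretch of the path in which the bonds change lies behind, the electronic energy at B3LYP-D3(BJ)/def2-SVP in the gas phase has come to 5.2 kcal/mol above the minimum at the reactant end of the path; N2-C4 measures 2.78 Å (bond order 0.02), S3-C8 measures 1.99 Å (0.83).

Where does the transition state lie? The transition state comes at 53% of the stretch of the path in which the bonds change.

Look there again at N2-C4 and S3-C8: once 53% of the stretch of the path in which the bonds change lies behind, the electronic energy at B3LYP-D3(BJ)/def2-SVP in the gas phase has come to 18.1 kcal/mol above the minimum at the reactant end of the path; N2-C4 measures 2.11 Å (bond order 0.32), S3-C8 measures 2.79 Å (0.21).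

Now the position of the saddle point. The blind forecast that the transition state would be central holds: early or late is judged here by the bond orders: on average the two forming and breaking bonds have come 55% of their way at the transition state (early under 40%, late over 60%), which makes it central; the place on the way, in per cent of the stretch, is a second measure.

Do the two bonds change together or one after the other? The blind forecast that S3-C8 would change before N2-C4 along the path holds: along the path S3-C8 changes before N2-C4. Bond by bond, S3-C8 has made half of its change by 31% of the stretch of the path in which the bonds change, and N2-C4 has made half of its change by 63% of that stretch.

As for the course of the whole path, the blind forecast that the path would run in one stage holds: along the path the bonds change in one stage.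

The height of the climb comes out as a barrier of 26.6 kcal/mol at ωB97M-V/def2-TZVP//B3LYP-D3(BJ)/def2-SVP in the gas phase, in electronic energy, above the minimum at the reactant end of the path. Beside it stands a barrier of 18.1 kcal/mol at B3LYP-D3(BJ)/def2-SVP in the gas phase, in electronic energy, above the minimum at the reactant end of the path. The blind forecast of 26.0 kcal/mol for the barrier in electronic energy above the minimum at the reactant end of the path at B3LYP-D3(BJ)/def2-SVP in the gas phase came out 7.9 kcal/mol too high.

The path goes on beyond the point at 53% of the stretch of the path in which the bonds change: the energy there is still 24.4 kcal/mol above the minimum at the product end of the path. The step has a -6.3 kcal/mol reaction energy at B3LYP-D3(BJ)/def2-SVP in the gas phase, in electronic energy, between the minima at the two ends of the path. With the geometries unchanged, a better level, ωB97M-V/def2-TZVP, gives this step a reaction energy of -0.6 kcal/mol.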